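The bonds to be made and the double bonds to be given up carry the atom labels of `C1CC1[N+:6](=[CH2:7])[O-:4].COC[N:8]=[CH2:3]>>COC[N:8]1[CH2:7][N:6](C2CC2)[O:4][CH2:3]1`. The step drawn here, read from left to right, is a 1,3-dipolar cycloaddition of a nitrone to an imine. C7-N8 forms and O4-C3 forms. C7-N6 drops to a single bond, and N8-C3 drops to a single bond. The nitrone `[CH2:7]=[N+:6]([O-:4])C1CC1` carries a cyclopropyl group on N6, which bears the formal positive charge, while O4 bears the formal negative charge and C7 is a methylene end. The imine `[CH2:3]=[N:8]COC` has its methylene end at C3, and N8 carries a methoxymethyl group, whose ether oxygen stands one carbon away from N8. In the product `COC[N:8]1[CH2:3][O:4][N:6](C2CC2)[CH2:7]1`, C7 stands between N6 and N8 and C3 between O4 and N8, in a five-membered ring with no formal charge. At the saddle point the reacting atoms form a ring of five atoms, and the arrangement is endo: the methoxymethyl group on N8 points to the side of N6. Barriers are told in electronic energy, at B3LYP-D3(BJ)/def2-SVP; barriers are heights above the separated molecules; every structure stays as optimised in the gas phase; a solvent model changes the energy alone. From the gas phase to a conductor-like polarizable continuum model of acetonitrile this step's barrier goes from 4.4 kcal/mol to 7.6 kcal/mol; that makes a shift of +3.2 kcal/mol. Among the steps counted for the class, 63 in all, eight of ten shifts lie from +2.4 kcal/mol to +4.8 kcal/mol, around a median of +3.7 kcal/mol; this step is one of the counted; it lies within that span. As for a further step of this class, the class's rule gives that step's barrier in the conductor-like model of acetonitrile as the one in the gas phase plus 3.7 kcal/mol, the margin being 1.3 kcal/mol, the span's greatest distance from the median; the margin is on the shift alone, not on how true the continuum model is. Worked through for this step, 4.4 kcal/mol plus 3.7 kcal/mol equals 8.1 kcal/mol; in the conductor-like model of acetonitrile the calculation finds 7.6 kcal/mol; the two lie 0.5 kcal/mol apart, inside the margin; with nothing added the gap would be 3.2 kcal/mol.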